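`C[C:4](=[CH2:3])[C:9](O)=[C:1](C)C`

A: Begin with the bonds. C1-C3 forms, and nothing is drawn as breaking outright. The starting material is `C[C:4](=[CH2:3])[C:9](O)=[C:1](C)C`, and what comes out is `C[C:4]1=[C:9](O)[C:1](C)(C)[CH2:3]1`.

B: Let me read the labels. C3 is the methylene end, doubly bonded to C4, which also bears a methyl group. C4 is singly bonded to C9, the carbon with the hydroxyl group. C9 is doubly bonded to C1, and C1 carries two methyl groups.

A: Right. C3, C4, C9 and C1 make a chain of four carbons with two double bonds. Joining the two ends closes a ring of four atoms, and the reacting atoms form that same ring of four at the transition state.

B: And the other three bonds of the chain?

A: They trade places. C4-C3 drops to a single bond. C9-C1 drops to a single bond. C9-C4 rises to a double bond. In the product the hydroxyl group still sits on C9, now on the double bond of the ring, and C1 is a ring carbon with four carbon neighbours.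

B: Then the open questions are these. How high is the top of the path? Where along the bond changes does it lie? How long is C1-C3 at the points that we stop at? And does the path have one stage or several?

A: Two conventions, so that the numbers mean something. For the bonds, by bond order is meant the Wiberg bond order in the IAO basis, by charge the IAO charge. For the energies, what follows is electronic energy at B3LYP-D3(BJ)/def2-SVP in the gas phase wherever nothing else is named, with each barrier counted from the minimum at the reactant end of the path.

B: Take the number of stages, then.

A: The calculation gives a plain answer: the path runs in one stage.

B: Good. Now walk along it. I want a stop on the way up, with my eye on the gap between the methylene carbon and the dimethyl carbon.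

A: At that stop the calculation gives the following: at 49% of the stretch of the path in which the bonds change the electronic energy at B3LYP-D3(BJ)/def2-SVP in the gas phase is 38.3 kcal/mol above the minimum at the reactant end of the path, with C1-C3 at 2.38 Å (bond order 0.35).

B: Where does the new bond pass the midpoint of its own change?

A: According to the calculation, C1-C3 reaches half of its change at 59% of the stretch of the path in which the bonds change.

B: And the top of the path itself?

A: The calculation places it as follows: the transition state comes at 61% of that stretch.

B: How does that count as a position?

A: Judged by how far the bond changes have come, the transition state is central.

B: Now the height. What does the ring closure cost?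

A: The path's own top comes out as a 41.0 kcal/mol barrier in electronic energy above the minimum at the reactant end of the path at B3LYP-D3(BJ)/def2-SVP in the gas phase. On the same geometries the calculation also gives a 43.0 kcal/mol barrier in electronic energy above the minimum at the reactant end of the path at ωB97M-V/def2-TZVP//B3LYP-D3(BJ)/def2-SVP in the gas phase.

B: One stop remains, near the product end of the stretch. What I want to see there is the ring bond between C1 and C3 once more, and the energy that goes with it.

A: There the calculation finds that at 98% of the stretch of the path in which the bonds change the electronic energy at B3LYP-D3(BJ)/def2-SVP in the gas phase is 21.5 kcal/mol above the minimum at the reactant end of the path, with C1-C3 at 1.74 Å (bond order 0.90).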